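Student: In `C[O:4][C:2]1(O)NO[C:9](=O)[O:5]1>>C[O:4][C:9](=O)ON[C:2](O)=[O:5]`, which bonds have to change, and how much does the barrier depend on the method of calculation?

Tutor: C9-O4 has to form, C9-O5 and C2-O4 have to break, and C2-O5 rises to a double bond. The steps of its class are taken from two public data sets and computed anew: those in which the same pattern of bonds between the same elements forms, breaks and changes in order. Start with the reactant, a single molecule built on a ring of five atoms. Going round it, you meet C2, a nitrogen bearing one hydrogen, an unlabelled oxygen, C9 and O5, and O5 closes the ring back to C2. C2 bears no hydrogen and no carbon: its four single bonds run to the ring nitrogen, to O5, to a hydroxyl group and to a methoxy group, whose oxygen is O4. C9 has three oxygens around it: a carbonyl oxygen outside the ring, the unlabelled ring oxygen and O5. On one side of the ring, O5 alone stands between C2 and C9; on the other side stand the nitrogen and the unlabelled oxygen. O4 carries its methyl group on both sides of the reaction. At the saddle point, the reacting atoms C2, O4, C9 and O5 form a ring of four atoms. C9-O5 breaks, so the drawn ring of five atoms opens and the product is an open chain with the same atoms as the reactant. New in it is the C9-O4 bond: C9 now bears the methoxy group, the carbonyl oxygen and the unlabelled oxygen, which is still joined to the nitrogen. C2 now bears the nitrogen, the hydroxyl group and O5 as a double-bonded oxygen.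

Counted from the minimum at the reactant end of the path: electronic energies, gas phase, geometries from B3LYP-D3(BJ)/def2-SVP throughout. This step's barrier is 59.1 kcal/mol at M06-2X/def2-TZVP and 56.0 kcal/mol at ωB97M-V/def2-TZVP: it moves by -3.1 kcal/mol. In its class, 112 steps computed alike, the same change comes to -3.6 kcal/mol in the median and to between -5.0 kcal/mol and -2.8 kcal/mol in eight of ten: this step lies inside that span. A next step of this class computed alike: its barrier at M06-2X/def2-TZVP plus the class's median, give or take 1.4 kcal/mol, is what to expect at ωB97M-V/def2-TZVP: it held in eight of ten or more of these steps. This step's own sum, 55.5 kcal/mol, misses its barrier at ωB97M-V/def2-TZVP by 0.5 kcal/mol: within the allowance; with nothing added the two barriers lie 3.1 kcal/mol apart; this step is itself among the 112 steps counted.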